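Bonds to make and break, by label, in `[H]/N=[C:3](/[C:6](C)=[C:7](/C)O)[CH2:1]O>>C[C:7](O)([C:6](C)=[C:3]=N)[CH2:1]O`: C1-C7 forms, C1-C3 breaks. The steps of its class are taken from two public data sets and computed anew: those in which the same pattern of bonds between the same elements forms, breaks and changes in order.

The reactant is an open chain with no ring as drawn. C3 is an imine carbon: it has a double bond to a nitrogen that bears one hydrogen, a single bond to C6 and a single bond to C1. C1 is the methylene carbon of a hydroxymethyl group, so it has two hydrogens and a hydroxyl oxygen besides its bond to C3. C6 and C7 are the two carbons of an enol double bond. C6 bears a methyl group and is linked to C3; C7 bears a methyl group and the enol hydroxyl. The imine double bond and the enol double bond flank the C3-C6 single bond. The reacting set is C1, C3, C6 and C7, with C6 between C3 and C7 and with C1 on the C3 end. The hydroxymethyl group changes carbons, from C3 to C7, across C6, and C1 keeps its hydroxyl and both hydrogens. At the saddle point the reacting atoms form a ring of four atoms. C3-C6 rises to a double bond and C7-C6 drops to a single bond. No hydrogen changes its atom. The product is an open-chain ketenimine: C3 now stands between two double bonds, one to C6 and one to the nitrogen, and bears no other group. C7 is now a tertiary alcohol carbon with four single bonds, to its methyl group, its hydroxyl, C1 and C6.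

Barriers from the minimum at the reactant end of the path, in electronic energy, in the gas phase, on geometries optimised at B3LYP-D3(BJ)/def2-SVP. At B3LYP/def2-SVP this step's barrier is 84.5 kcal/mol, at B3LYP-D3(BJ)/def2-SVP 83.9 kcal/mol: a move by -0.6 kcal/mol. That move has a median of -0.4 kcal/mol in its class (808 steps computed alike) and runs from -1.4 kcal/mol to +0.4 kcal/mol in eight of ten: this step lies inside that span. Between B3LYP/def2-SVP and B3LYP-D3(BJ)/def2-SVP the class's median move is small, -0.4 kcal/mol: on a next step of this class computed alike it is the allowance that counts: 1.0 kcal/mol around the barrier at B3LYP/def2-SVP with the median added, as in eight of ten or more of these steps. This step's own sum, 84.1 kcal/mol, misses its barrier at B3LYP-D3(BJ)/def2-SVP by 0.2 kcal/mol: within the allowance; taken as it is, the barrier at B3LYP/def2-SVP misses that at B3LYP-D3(BJ)/def2-SVP by 0.6 kcal/mol; this step is itself among the 808 steps counted.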